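A: In `CN(C)[C@@H]1[C@@H](C=O)[C@@H:9]2[CH:8]=[N:6][C@H:5]1[N:2]=[N:4]2`, C5 carries N2 and N6, and the carbon next to it bears the dimethylamino group. C9 carries N4 and C8, and the carbon next to it bears the aldehyde group. Those two substituted carbons are bonded to each other. N2 and N4, joined by a double bond, bridge C5 and C9, and C8 is doubly bonded to N6.

B: And which bonds are at stake?

A: The step as drawn is `CN(C)[C@@H]1[C@@H](C=O)[C@@H:9]2[CH:8]=[N:6][C@H:5]1[N:2]=[N:4]2>>CN(C)[C@@H]1[C@@H](C=O)[CH:9]=[CH:8][N:6]=[CH:5]1.[N:4]#[N:2]`. C9-N4 and N2-C5 break, and N2 and N4 leave as dinitrogen. C9-C8 rises to a double bond, C5-N6 rises to a double bond, N2-N4 rises to a triple bond, and N6-C8 drops to a single bond. The step drawn here, read from left to right, is a retro-Diels-Alder loss of dinitrogen from the bridged adduct of an azine and an alkene or allene.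

B: What would one expect from the structures alone?

A: The forecaster expected one stage, with both bonds lengthening through a single transition state. The forecaster reasoned that the lone pair on N6 could donate into C5 as N2-C5 stretched.

B: And C9?

A: The forecaster argued that C9 would get only allylic stabilization through the carbon-nitrogen double bond. It concluded that N2-C5 would change before C9-N4.

B: What about the place of the transition state, and the height of the barrier?

A: The forecaster argued that the bridgehead carbons would have to flatten before the ring could planarize, and it expected a central transition state. It reasoned that conjugation of the imine and the aldehyde in the product would lower the barrier somewhat (a mistaken premise, since the aldehyde sits on a saturated carbon and is not conjugated with the imine), and it guessed a value for that barrier.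

B: Now the calculation.

A: Unless something else is named, barriers are counted from the minimum at the reactant end of the path and given in electronic energy, in the gas phase, at B3LYP-D3(BJ)/def2-SVP. The charges are IAO charges and the bond orders are of Wiberg's kind, in the IAO basis.

B: Where do C9-N4 and N2-C5 stand near the start of the stretch?

A: 1% of the way along the stretch of the path in which the bonds change, the electronic energy at B3LYP-D3(BJ)/def2-SVP in the gas phase lies 1.3 kcal/mol above the minimum at the reactant end of the path; C9-N4 measures 1.60 Å (bond order 0.86), N2-C5 measures 1.54 Å (0.90).

B: Where does the transition state lie?

A: The transition state is reached at 26% of the stretch of the path in which the bonds change. The blind forecast that the transition state would be central does not hold: the two breaking bonds have made 37% of their change in bond order at the transition state, on average: by that measure (under 40% early, over 60% late) it is early; where it lies on the way, in per cent of the stretch, is another measure.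

B: How high is the climb to that point?

A: The calculation puts the step at a 9.8 kcal/mol barrier at ωB97M-V/def2-TZVP//B3LYP-D3(BJ)/def2-SVP in the gas phase, in electronic energy, above the minimum at the reactant end of the path. Computed alongside it is a 7.0 kcal/mol barrier at B3LYP-D3(BJ)/def2-SVP in the gas phase, in electronic energy, above the minimum at the reactant end of the path. The blind forecast of 32.0 kcal/mol for the barrier in electronic energy above the minimum at the reactant end of the path at B3LYP-D3(BJ)/def2-SVP in the gas phase turned out 25.0 kcal/mol too high.

B: Do C9-N4 and N2-C5 change together or one after the other?

A: C9-N4 is half changed at 31% of the stretch of the path in which the bonds change. N2-C5 is half changed at 37% of that stretch. Concerning the sequence, the blind forecast that N2-C5 would change before C9-N4 along the path has the numbers leaning against it: they put C9-N4 ahead, though not by enough on every measure for a firm call.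

B: How many stages does the path have?

A: The forecast that the path would run in one stage holds: the path has a single stage.

B: Where do C9-N4 and N2-C5 stand beyond the transition state?

A: 74% of the way along the stretch of the path in which the bonds change, the electronic energy at B3LYP-D3(BJ)/def2-SVP in the gas phase lies 13.7 kcal/mol below the minimum at the reactant end of the path; C9-N4 measures 2.38 Å (bond order 0.09), N2-C5 measures 2.23 Å (0.12). The path goes on beyond the point at 74% of that stretch: the energy there is still 19.6 kcal/mol above the minimum at the product end of the path. The step has a reaction energy of -33.3 kcal/mol at B3LYP-D3(BJ)/def2-SVP in the gas phase, in electronic energy, between the minima at the two ends of the path.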